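What bonds change in this step, and what stands at the atoms that react?

In `COC[C:7]1=[CH:4][C@H:6]2[CH2:9][CH2:11][C@@H:8]1[C:5](C#N)=[C:1]2C#N`, C6 and C8 each carry one hydrogen and join the three bridges of the bicyclic ring system. C1, next to C6, and C5, next to C8, each bear a cyano group. C4, also next to C6, bears one hydrogen, and C7, next to C8, bears a methoxymethyl group. C9 and C11 are methylene carbons, C9 bonded to C6 and C11 bonded to C8. The bridges are C4-C7 and C5-C1, each drawn as a double bond, and C9-C11, drawn as a single bond.

The products are `COC[c:7]1[cH:4][cH:6][c:1](C#N)[c:5](C#N)[cH:8]1` and `[CH2:9]=[CH2:11]`. As drawn, from left to right, this step is a retro-Diels-Alder loss of an alkene from a bicyclooctadiene to an arene.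

The arene is a benzene ring made of C7, C4, C6, C1, C5 and C8, and the other product is ethene, made of C9 and C11. C6-C9 breaks and C8-C11 breaks. C9-C11 rises to a double bond. C6-C4, C6-C1, C7-C8 and C8-C5 gain double-bond character as bonds of the benzene ring, and C4-C7 and C5-C1 stand in that ring as well. C6 and C8, each bonded to four atoms in the reactant, are each bonded to three in the arene.

The comparison is of electronic energies in the gas phase; the two levels differ in how the energy is computed, not in the structures: the geometries are those of B3LYP-D3(BJ)/def2-SVP; a reaction energy is the difference between the separate, relaxed molecules of the two sides. The reaction energy of this step is 4.4 kcal/mol at M06-2X/def2-TZVP, 7.6 kcal/mol at ωB97M-V/def2-TZVP, a shift of +3.2 kcal/mol. For this class (149 counted steps), the shift has a median of +3.3 kcal/mol, eight of ten from +2.9 kcal/mol to +3.8 kcal/mol; among those counted, this step lies inside that span. On a further step of the class, add 3.3 kcal/mol to its reaction energy at M06-2X/def2-TZVP to estimate the one at ωB97M-V/def2-TZVP, usually to within 0.5 kcal/mol (how far that span reaches from its median); the margin is on the shift between the two levels alone, not on how accurate either level is. Worked on this step, 4.4 kcal/mol plus 3.3 kcal/mol makes 7.7 kcal/mol; at ωB97M-V/def2-TZVP the calculation gives 7.6 kcal/mol; the two values lie 0.1 kcal/mol apart, inside the margin.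

How often such an estimate holds was counted on some computed cases of the class; for further cases it may hold less often.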